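`C/[N:7]=[C:8](C)/[CH:4]=[C:9](/C)[O:5][C:1](=O)c1ccncc1`

Methyl groups sit on N7, C8 and C9 of the reactant in `C/[N:7]=[C:8](C)/[CH:4]=[C:9](/C)[O:5][C:1](=O)c1ccncc1>>C[N:7](/[C:8](C)=[CH:4]\[C:9](C)=[O:5])[C:1](=O)c1ccncc1`, C4 bears a single hydrogen, and O5 carries the acyl carbon C1. As drawn, from left to right, this step is a 1,5-shift of an acyl group from oxygen to nitrogen. The chain N7, C8, C4, C9, O5 runs through five atoms, with a heteroatom at each end. N7 is an imine nitrogen: it is doubly bonded to C8 and has one single bond, to its methyl group. C4 is doubly bonded to C9, and O5, singly bonded to both C9 and C1, is the oxygen of an enol ester. C1 is a carbonyl carbon bonded to its own carbonyl oxygen, to O5 and to a six-membered pyridine ring, attached through the ring carbon opposite the ring nitrogen. One bond forms and one breaks: N7-C1 forms and O5-C1 breaks. Along the chain, N7-C8 drops to a single bond, C8-C4 rises to a double bond, C4-C9 drops to a single bond, and C9-O5 rises to a double bond. The product `C[C:9](=[O:5])/[CH:4]=[C:8](/C)[N:7](C)[C:1](=O)c1ccncc1` is a tertiary amide at N7, whose three substituents are its methyl group, C1 and C8, and it bears a ketone carbonyl at C9. Geometries from B3LYP-D3(BJ)/def2-SVP; on them electronic energies in the gas phase, barriers from the reactant at its lowest located minimum. This step's barrier is 5.9 kcal/mol at B3LYP/def2-SVP and 5.2 kcal/mol at B3LYP-D3(BJ)/def2-SVP: it moves by -0.7 kcal/mol. In its class, 146 steps computed alike, the same change comes to -3.3 kcal/mol in the median and to between -4.8 kcal/mol and -0.8 kcal/mol in eight of ten: this step lies over the upper end of that span. For a next step computed alike expect the barrier at B3LYP-D3(BJ)/def2-SVP within 2.5 kcal/mol of its barrier at B3LYP/def2-SVP plus the class's median: in the class itself that held for eight of ten or more of the steps. This step itself: 5.9 kcal/mol at B3LYP/def2-SVP against 5.2 kcal/mol at B3LYP-D3(BJ)/def2-SVP, 0.7 kcal/mol apart; with the median added 2.6 kcal/mol, 2.6 kcal/mol apart: outside the allowance; here the barrier at B3LYP/def2-SVP taken as it is lies nearer than the sum. This step belongs to the 146 steps counted.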